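`CCC(=O)[C:3]1=[CH:4][O:6][C:9]1(C)C>>CCC(=O)[C:3]([CH:4]=[O:6])=[C:9](C)C`

`C[C:9]1(C)[O:6][CH:4]=[C:3]1c1ccncc1>>C[C:9](C)=[C:3](c1ccncc1)[CH:4]=[O:6]`

The two reactions drawn here belong to one class: read from left to right, each is a four-electron ring opening of a 2H-oxete.

Both the propanoyl member and the 4-pyridyl member start from the same core: a four-membered ring of three carbons and one oxygen, with one double bond in the ring and two methyl groups on one ring carbon. Walking round the ring, C3 is double-bonded to C4, C4 carries a single hydrogen and is bonded to O6, O6 is bonded to C9, and C9, the carbon with the two methyl groups, is bonded back to C3. The ring opens the same way in both reactions. O6-C9 breaks, and no atoms that were apart become bonded. O6-C4 rises to a double bond, C3-C9 rises to a double bond, and C4-C3 drops to a single bond. The one group that changes stands on C3: a propanoyl group, attached through its carbonyl carbon, in the propanoyl member, and a pyridine ring, attached through the carbon opposite its nitrogen, in the 4-pyridyl member. C3 is an atom whose bonds change, and it sits next to C9, one end of the bond that breaks. Each product is an open-chain aldehyde, with C4 and O6 as the aldehyde group on C3. The propanoyl member gives a product with the ketone of the propanoyl group still on C3, and the 4-pyridyl member one with the pyridine ring still on C3.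

At 1.0 kcal/mol or less a gap counts as too close to call; both members' barriers are counted from the reactant at its lowest located minimum; all barriers here come from one level, B3LYP-D3(BJ)/def2-SVP, in the gas phase; one set of geometries, from B3LYP-D3(BJ)/def2-SVP, serves both kinds of energy, and the harmonic frequencies come from there too; a zero-point-corrected energy holds the electronic energy and the zero-point energy of the harmonic vibrations. The propanoyl member's barrier stands at 19.7 kcal/mol and the 4-pyridyl member's at 23.9 kcal/mol in electronic energy; the gap is 4.2 kcal/mol, and the lower barrier is the propanoyl member's. In the zero-point-corrected energy the calculation gives 17.9 kcal/mol for the propanoyl member and 22.1 kcal/mol for the 4-pyridyl member; between the two lies a gap of 4.2 kcal/mol, the propanoyl member being the lower. The change from electronic energy to the zero-point-corrected energy moves the propanoyl member's barrier by -1.8 kcal/mol and the 4-pyridyl member's by -1.8 kcal/mol; the gap, the 4-pyridyl member's barrier less the propanoyl member's, stays at +4.2 kcal/mol: no move, to the tenth. Across 368 counted pairs of 264 reactions in this class, the median size of a barrier's move is 1.8 kcal/mol, that of a gap's move 0.1 kcal/mol; 0.3 kcal/mol or less holds for eight of ten gaps; among the 296 pairs with a called gap in electronic energy the order is the same in the zero-point-corrected energy for 291, the other way round for none and too close to call for 5; this pair is one of those counted. With a further pair of the class in view, the gap in the zero-point-corrected energy is usually found within 0.3 kcal/mol of the gap in electronic energy; a single barrier is another matter: its median move, 1.8 kcal/mol, is at least twice the gap's, 0.1 kcal/mol; the 0.3 kcal/mol comes from the spread of the gaps' moves and holds nothing of the error of the harmonic treatment. The gap of this pair moves by 0.0 kcal/mol, which lies within the 0.3 kcal/mol of eight in ten; the propanoyl member has the lower barrier in electronic energy and in the zero-point-corrected energy alike: the order holds.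

How often such an estimate holds was counted on some computed cases of the class; for further cases it may hold less often.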